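Before any number, look at what sits on the reacting atoms in `COC[N:7]=[N+:6]=[N-:4].N#C[C:2](C#N)=[CH2:1]>>COC[N:7]1[N:6]=[N:4][C:2](C#N)(C#N)[CH2:1]1`. C2 carries two cyano groups, C1 is a bare methylene end, N7 bears the methoxymethyl group, and N4 is the free end of the azide. Two bonds must form, N7-C1 and N4-C2, while C1-C2 and N7-N6 each drop to a single bond. The product `COCN1CC(C#N)(C#N)N=N1` holds a five-membered ring.

As drawn, from left to right, this step is a 1,3-dipolar cycloaddition of an azide to an alkene.

What can be expected from these structures alone? The forecaster reasoned that the two cyano groups would strongly lower the acceptor orbital of the alkene. It expected a barrier beneath that of an unactivated alkene. For the whole step, the forecaster judged that two new sigma bonds would outweigh the two pi bonds given up, and it expected a clear release of energy. It also expected the lost conjugation of the cyano groups with the alkene to trim that gain.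

A sceptic first has to ask what a barrier is counted in and from where: energies are given in electronic energy at ωB97M-V/def2-TZVP//B3LYP-D3(BJ)/def2-SVP in the gas phase and a barrier is counted from the separated molecules, unless something else is named. How high, then, is the saddle point? The calculation finds a 12.8 kcal/mol barrier above the separated molecules, in electronic energy at ωB97M-V/def2-TZVP//B3LYP-D3(BJ)/def2-SVP in the gas phase. The blind forecast of 14.0 kcal/mol for the barrier in electronic energy above the separated molecules at ωB97M-V/def2-TZVP//B3LYP-D3(BJ)/def2-SVP in the gas phase came out 1.2 kcal/mol too high, which counts as a hit.

Is that one number the barrier? A second count of the same saddle point gives a 16.4 kcal/mol barrier above the complex of the two partners, in electronic energy at ωB97M-V/def2-TZVP//B3LYP-D3(BJ)/def2-SVP in the gas phase.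

The geometries come from a method of their own, and the gap between the two zeros can be asked of that method too. How far apart do they lie there? Counted from the complex of the two partners the barrier in electronic energy at B3LYP-D3(BJ)/def2-SVP in the gas phase is 6.8 kcal/mol higher than counted from the separated molecules. Keep basis-set superposition in mind: with a double-zeta basis, partners that sit close use each other's basis functions, so the complex and the saddle point both come out a few kcal/mol too low relative to the separated molecules.

What remains to be known is how much of the count hangs on the method while the structures stay fixed. Here one set of structures, the saddle point and the minima on both sides as optimised at B3LYP-D3(BJ)/def2-SVP, gives a barrier in electronic energy above the separated molecules in the gas phase of 7.2 kcal/mol at B3LYP-D3(BJ)/def2-SVP, 14.6 kcal/mol at B3LYP/6-31G(d), 11.1 kcal/mol at M06-2X/6-311+G(d,p), 14.2 kcal/mol at M06-2X/def2-TZVP and 12.8 kcal/mol at ωB97M-V/def2-TZVP. How far does each change of method carry the count from the starting values? In electronic energy in the gas phase, the change from B3LYP-D3(BJ)/def2-SVP to B3LYP/6-31G(d)//B3LYP-D3(BJ)/def2-SVP raises the barrier, counted from the separated molecules, by 7.4 kcal/mol. Turning to a second functional, in electronic energy in the gas phase, the change from B3LYP-D3(BJ)/def2-SVP to M06-2X/6-311+G(d,p)//B3LYP-D3(BJ)/def2-SVP raises the barrier, counted from the separated molecules, by 3.9 kcal/mol. Staying with that functional, in electronic energy in the gas phase, the change from B3LYP-D3(BJ)/def2-SVP to M06-2X/def2-TZVP//B3LYP-D3(BJ)/def2-SVP raises the barrier, counted from the separated molecules, by 7.0 kcal/mol.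

Last comes the question of where the step leads. The step has a reaction energy that comes to -23.7 kcal/mol between the separate, relaxed molecules of the two sides, in electronic energy at ωB97M-V/def2-TZVP//B3LYP-D3(BJ)/def2-SVP in the gas phase. On the energy of the whole step, the blind forecast of -32.0 kcal/mol for the reaction energy in electronic energy between the separate, relaxed molecules of the two sides at ωB97M-V/def2-TZVP//B3LYP-D3(BJ)/def2-SVP in the gas phase came out 8.3 kcal/mol too low. The path has a reaction energy that comes to -20.2 kcal/mol between the minima at the two ends of the path, in electronic energy at ωB97M-V/def2-TZVP//B3LYP-D3(BJ)/def2-SVP in the gas phase. The same path has a reaction energy that comes to -13.2 kcal/mol between the minima at the two ends of the path, in electronic energy at B3LYP-D3(BJ)/def2-SVP in the gas phase.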